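Let us start with what the forecaster has in front of it: the two sides of the step, the bonds that change, the level, the medium and the question. It has no computed energy and no computed length. We put the same drawing on the board: `C1COC([n:3]2[n:9][n:2][cH:6][n:1]2)O1>>C1COC([N-:3][N+:1]#[CH:6])O1.[N:2]#[N:9]`. The step drawn here, read from left to right, is a loss of dinitrogen from a 2-substituted tetrazole to a nitrile imine.

Let us read the drawing slowly. The tetrazole is a ring of five atoms. Going round it we meet N3, N9, N2, C6 and N1. N3 carries a saturated carbon with two oxygens on it, and C6 carries only a hydrogen. The two bonds that break are C6-N2 and N3-N9. On the right we see N2 and N9 leaving as dinitrogen, while C6 and N1 are drawn with a triple bond between them.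

Now we follow the forecaster, who has only this drawing to reason from. The forecaster reasoned that the saturated carbon on N3 would be unable to conjugate with the developing nitrile imine. It reasoned that the hydrogen on C6 would offer nothing to delocalize it either. The forecaster expected the ring's stabilization to be paid for before the gain from dinitrogen could be felt. From all this the forecaster judged what the barrier would be. The forecaster argued that the ring would need to open substantially before the two products acquired their stabilization. It concluded that the transition state should be late. It expected both breaking bonds to be stretched beyond their ring values, with C6-N2 the longer of the two and N3-N9 the shorter.

Now we turn to the calculation, and we take the lengths one bond at a time. For the carbon-nitrogen bond we write down C6-N2 measuring 1.35 Å at the reactant end of the path, and then C6-N2 measuring 1.79 Å at the transition state. The forecast of 2.12 Å for C6-N2 was 0.33 Å too long.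

We move across the ring to the other breaking bond. Here the optimised structures have N3-N9 measuring 1.33 Å at the reactant end of the path, and then N3-N9 measuring 2.21 Å at the transition state. The forecast of 1.98 Å for N3-N9 was 0.23 Å too short.

Lengths alone leave us wanting a second measure of how far the ring has opened. For that we need a definition on the board: charges are IAO charges and bond orders are Wiberg bond orders in the IAO basis, at B3LYP-D3(BJ)/def2-SVP. On the two breaking bonds we now read a C6-N2 bond order of 0.54 at the transition state and an N3-N9 bond order of 0.31. The bond order of N3-N9 at the transition state, 0.31, is smaller than that of C6-N2, 0.54. Further round the ring the calculation has a C6-N1 bond order of 1.94 at the transition state and an N9-N2 bond order of 2.53. We can also follow the nitrogen that keeps the acetal carbon, with N3 with a charge of 0.10 e at the reactant end of the path, and then N3 with a charge of -0.23 e at the transition state.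

How does the path run, and where on it does the saddle point stand? Along the path the bonds change in one stage, and along the path N3-N9 changes before C6-N2. C6-N2 has made 61% of its change in bond order at the transition state, and N3-N9 has made 76% of its change in bond order. On average the two breaking bonds stand at 69% of their change in bond order. The blind forecast that the transition state would be late holds: this is a late transition state.

That leaves the energies, and we write the convention up first. Unless something else is named, an energy here is an electronic energy with zero-point energy at M06-2X/def2-TZVP on geometries from B3LYP-D3(BJ)/def2-SVP in the gas phase and a barrier is counted from the reactant at its lowest located minimum. Between the two sides of the drawing we have a reaction energy that comes to 14.6 kcal/mol between the separate, relaxed molecules of the two sides, in electronic energy with zero-point energy at M06-2X/def2-TZVP//B3LYP-D3(BJ)/def2-SVP in the gas phase. For the climb itself the calculation gives a barrier of 44.8 kcal/mol above the reactant at its lowest located minimum, in electronic energy with zero-point energy at M06-2X/def2-TZVP//B3LYP-D3(BJ)/def2-SVP in the gas phase. The blind forecast of 40.0 kcal/mol for the barrier in electronic energy with zero-point energy above the reactant at its lowest located minimum at M06-2X/def2-TZVP//B3LYP-D3(BJ)/def2-SVP in the gas phase was 4.8 kcal/mol too low.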